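`C1C[C@@H](C([N:3]1[C@@H:5]1[C@H:8]([CH2:1][CH2:7][CH2:2][CH2:6]1)[N:4]1CCCC1)=O)c1ccc(c(c1)Cl)Cl`

Start with the rings. A cyclohexane ring sits at the centre, and its neighbouring carbons C5 and C8 each carry a nitrogen ring. On C5 hangs a lactam ring, attached through its nitrogen N3, and on C8 hangs a pyrrolidine ring, attached through its nitrogen N4. The lactam carbon next to the carbonyl carries a dichlorophenyl group, a benzene ring with its chlorines on neighbouring positions. Here is the molecule: `C1C[C@@H](C([N:3]1[C@@H:5]1[C@H:8]([CH2:1][CH2:7][CH2:2][CH2:6]1)[N:4]1CCCC1)=O)c1ccc(c(c1)Cl)Cl`

Now read the moving part off the drawing. Follow the cyclohexane ring along C5-C6-C2-C7-C1-C8, and the bond C5-C8 closes the loop. The lactam ring, the pyrrolidine ring and the dichlorophenyl group all hang outside that loop. What happens to it? No bond forms or breaks: this is a cyclohexane ring moving out of its chair. Where does it begin? The chair is the one in which N3 on C5 is equatorial and N4 on C8 is equatorial. And where does it go? The two minima are a chair and a boat-like form. The geometries and energies are those of a neural network potential named OrbMol v2.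

The forecaster looked at this drawing and took plain cyclohexane as the baseline, reasoning that with both nitrogen groups already comfortable on neighbouring carbons, no axial strain waited to be released on leaving the chair. The substituents, the forecaster judged, changed the picture only modestly, although the lactam on C5 and the pyrrolidine on C8 were crowded against each other and had turned to avoid contact. The ring, it was reasoned, would take the path of least resistance, putting the flattening in the C6-C2-C7-C1 portion, away from the C5-C8 bond, or letting the torsion around that bond open. The forecaster concluded that the barrier would stay near the parent value, perhaps a little above it, as the groups had to reorganise. In the twist-boat the forecaster pictured both groups sitting pseudo-equatorially with a wider torsion between them, which relieved some crowding and offset part of the ring's own strain, leaving the end point a little below the parent gap. The dichlorophenyl group was treated as a remote spectator, and the lactam carbonyl was allowed to rotate a little.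

What did the calculation find? Numbers mean gas-phase electronic energy, measured from the starting form. Over the first stretch the ring makes a climb of 10.9 kcal/mol to the saddle point. A single initial conformer stands behind the barrier. How did the forecast fare? The guess of 10.8 kcal/mol for the barrier turned out 0.1 kcal/mol too low. How much does the ring pucker along the path? The ring's puckering amplitude goes from 0.59 Å in the chair to 0.61 Å at the saddle and to 0.79 Å in the boat-like form. The potential approximates ωB97M-V/def2-TZVPD. The same path holds a return barrier of 4.5 kcal/mol. And where does the end sit? The end lies 6.4 kcal/mol above the start. On end minus start the forecaster said 5.0 kcal/mol, which is 1.4 kcal/mol too low. The other chair lies beyond this step and was not computed.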